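`CS[C:9](=[S:1])[O:2][CH2:6][CH2:7]O[Si](C)(C)C`

A methylsulfanyl group and a doubly bonded sulfur atom, S1, sit on C9 of `CS[C:9](=[S:1])[O:2][CH2:6][CH2:7]O[Si](C)(C)C`, and the third group on C9 is the oxygen O2. From O2 a chain of two carbons runs on: O2 is bonded to the methylene carbon C6, and C6 to C7. C7 bears a trimethylsilyloxy group and two hydrogens, one of which is called H7 here. The reaction as drawn is `CS[C:9](=[S:1])[O:2][CH2:6][CH2:7]O[Si](C)(C)C>>CS[C:9]([SH:1])=[O:2].C[Si](C)(C)O[CH:7]=[CH2:6]`. As drawn, from left to right, this step is a Chugaev elimination. One neutral molecule gives two neutral molecules. Two bonds break, H7-C7 and C6-O2, and one bond forms, H7-S1. The hydrogen H7 thus passes from the carbon at one end of the chain to the sulfur at the other end. Six atoms take part: S1, C9, O2, C6, C7 and H7, bonded in that sequence at the saddle point, where H7 closes a ring of six atoms back to S1. No bond within the trimethylsilyloxy group or the methylsulfanyl group changes. In the sulfur-bearing fragment, O2-C9 rises to a double bond and C9-S1 drops to a single bond. The product `CS[C:9](=[O:2])[SH:1]` is a carbonyl compound: C9 now bears O2 as its carbonyl oxygen, the methylsulfanyl group and S1, a thiol sulfur that carries the former H7. In the other fragment, C7-C6 rises to a double bond. The product `[CH2:6]=[CH:7]O[Si](C)(C)C` is a silyl enol ether: C6 is a terminal methylene carbon, and C7 bears the trimethylsilyloxy group and one hydrogen. Barriers from the reactant at its lowest located minimum, in electronic energy, in the gas phase, on geometries optimised at B3LYP-D3(BJ)/def2-SVP. From B3LYP-D3(BJ)/def2-SVP to B3LYP-D3(BJ)/def2-TZVP this step's barrier goes from 39.8 kcal/mol to 38.1 kcal/mol: by -1.7 kcal/mol. Eight of ten of the 94 steps of its class computed alike show a move between -2.3 kcal/mol and -1.0 kcal/mol, with a median of -1.6 kcal/mol: this step lies inside that span. In eight of ten or more of these steps the class's median, added to the barrier at B3LYP-D3(BJ)/def2-SVP, gave the barrier at B3LYP-D3(BJ)/def2-TZVP to within 0.7 kcal/mol: on a next step of the class computed alike allow for that much. For this step the sum is 38.2 kcal/mol and the barrier at B3LYP-D3(BJ)/def2-TZVP 38.1 kcal/mol: 0.1 kcal/mol apart, within the allowance; without the median added the miss is 1.7 kcal/mol; this step is itself among the 94 steps counted.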